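What does it cost to trade one substituent for another on a single ring carbon? I write the step down and work from that.

`c1ccn[c:4]([Cl:5])c1Cc1nnc(o1)-c1c(COc2ccccc2C)cccc1.c1c(cc[c:7]([O-:8])c1)F>>c1cc(COc2c(cccc2)C)c(cc1)-c1oc(nn1)Cc1[c:4](nccc1)[O:8][c:7]1ccc(cc1)F.[Cl-:5]`

In kind, the step is an attack of an anion at a halogen-bearing aromatic carbon.

Now I read the structures. C4 belongs to a six-membered ring that holds one nitrogen, and that nitrogen is bonded directly to C4. Cl5 is the halogen on C4. The ring carbon next to C4 on its other side carries a methylene group. That methylene joins the ring to a five-membered ring with two nitrogens and one oxygen. Attached to the five-membered ring is a benzene ring, and a methylene and an ether oxygen link that benzene ring to a methylated benzene ring. In the other partner, O8 carries the negative charge and sits on C7. Fluorine stands on the ring carbon para to C7.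

Two bonds change as drawn. C4-O8 forms. C4-Cl5 breaks. Both meet at C4. So I have my questions. What do the two bond lengths look like at the saddle point? How much bonding does each one have there? Which partner gives electrons? How high does the barrier lie, and where does the step finish?

I take the lengths now. The carbon-chlorine bond gives me C4-Cl5 at 1.76 Å at the reactant end of the path. Beside that I set 1.78 Å for C4-O8 and 1.83 Å for C4-Cl5 in the transition structure. For the new bond I note C4-O8 at 1.36 Å at the path's product end.

Lengths are one measure. I want a second one: GFN2-xTB gave charges and Wiberg bond orders. The two reacting bonds appear as C4-O8 with a bond order of 0.48 at the saddle point and C4-Cl5 with a bond order of 0.84. The oxygen's link to its own ring appears as C7-O8 with a bond order of 1.17.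

Which partner gives electrons? The 4-fluorophenoxide has given up charge at the saddle point, and the substrate has taken up charge at the transition state.

Now the height. Counting starts at the complex of both partners, with gas-phase free energy (298 K, 1 atm, low modes after Grimme), if nothing else is said.

A neural network potential named OrbMol v2 supplied the energies and geometries.

The computation gives a barrier of 20.4 kcal/mol. A single initial conformer stands behind the barrier.

One question remains: where does the step finish? The computed answer is a reaction energy of -21.0 kcal/mol from start to end of the path, with the products together as one complex. The potential was trained to match ωB97M-V/def2-TZVPD. A shift fitted to DFT on steps of this kind lowered the energy of the saddle point by three tenths of a kcal/mol.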